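Two bonds have to be made in `CC(C)(C)[CH:8]=[N+:6]=[N-:3].N#CC[C:5]#[CH:9]>>CC(C)(C)[C@@H:8]1[N:6]=[N:3][CH:9]=[C:5]1CC#N`: C8-C5 and N3-C9. No atom leaves. C8-N6 drops to a single bond. C5-C9 goes from a triple to a double bond. A ring of five atoms closes: C8, N6, N3, C9, C5.

The molecule `CC(C)(C)[CH:8]=[N+:6]=[N-:3]` is common to both reactions. I change one thing, the group on C5: the cyanomethyl group in `[CH:9]#[C:5]CC#N`, the difluoromethyl group in `[CH:9]#[C:5]C(F)F`. C5 gains a bond, C8-C5, and the group sits directly on that atom. C9 is its neighbour and carries only hydrogen.

So I have three questions. What does the swap do to the barrier? How do the two transition states look? Where does each step end?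

I need an energy now, so I fix the ground for it. The setting, unless another is named: electronic energy, ωB97M-V/def2-TZVP//B3LYP-D3(BJ)/def2-SVP, the gas phase; a barrier is measured from the separated molecules. In the calculation, going from the difluoromethyl member to the cyanomethyl member raises the barrier in electronic energy above the separated molecules at ωB97M-V/def2-TZVP//B3LYP-D3(BJ)/def2-SVP in the gas phase by 3.5 kcal/mol, from 9.1 kcal/mol to 12.6 kcal/mol.

Now each transition state. By bond order is meant the Wiberg bond order in the IAO basis, by charge the IAO charge, at B3LYP-D3(BJ)/def2-SVP. The transition state is early in both members.

The group sits on C5. The bond to ask about next is C8-C5, then N3-C9. How far has each come in the cyanomethyl member, and how far in the difluoromethyl member? And what charge sits on C8 and on N3? Setting the members side by side, I find that the two members are about the same in the share of its change in bond order that C8-C5 has made, the share of its change in bond order that N3-C9 has made, the charge on C8 and the charge on N3, all at the transition state.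

That leaves the atom that carries the group. At C5 itself, the charge on C5 at the transition state of the cyanomethyl member, -0.08 e, is more positive than that at the transition state of the difluoromethyl member, -0.12 e. I move on to its neighbour and note C9 with a charge of -0.23 e at the transition state of the cyanomethyl member and C9 with a charge of -0.21 e at the transition state of the difluoromethyl member.

Where does each step end? Both products carry the new ring, and in the calculation the reaction energy in electronic energy between the separate, relaxed molecules of the two sides at ωB97M-V/def2-TZVP//B3LYP-D3(BJ)/def2-SVP in the gas phase for the cyanomethyl member, -60.0 kcal/mol, is higher than that for the difluoromethyl member, -62.2 kcal/mol.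

Finally I turn to the method used for the geometries, where the barrier in electronic energy above the separated molecules at B3LYP-D3(BJ)/def2-SVP in the gas phase for the difluoromethyl member, 3.7 kcal/mol, is lower than that for the cyanomethyl member, 8.9 kcal/mol.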